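Student: A paper quotes a barrier for a step like this one. What should I read off the structures before I look at that number?

Tutor: Start with the ring of atoms in which the bonds change, and for that take the reaction as drawn: `CC(=O)[CH:8]=[N+:2]=[N-:1].C/[CH:9]=[CH:3]/C=O>>CC(=O)[C@@H:8]1[N:2]=[N:1][C@H:3](C=O)[C@H:9]1C`. As drawn, from left to right, this step is a 1,3-dipolar cycloaddition of a diazo compound to an alkene. At the saddle point the reacting atoms form a ring of five: C8, N2, N1, C3 and C9.

Three of these atoms belong to the diazo compound, diazoacetone. C8 is its carbon end: it carries one hydrogen and an acetyl group, and a double bond joins it to N2. N2 bears the formal positive charge and is double-bonded to N1, the terminal nitrogen, which bears the formal negative charge.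

The other two atoms belong to the alkene, crotonaldehyde, drawn with a trans double bond between C9 and C3. C9 carries one hydrogen and a methyl group. C3 carries one hydrogen and the aldehyde group.

Now the changes. Two bonds form: C8-C9 joins the carbon end of the diazo compound to the alkene carbon with the methyl group, and N1-C3 joins the terminal nitrogen to the alkene carbon with the aldehyde group. C8-N2 drops to a single bond, and C9-C3 drops to a single bond. The acetyl, methyl and aldehyde groups stand on the same atoms on both sides of the arrow.

What is new in the product, `CC(=O)[C@@H:8]1[N:2]=[N:1][C@H:3](C=O)[C@H:9]1C`, is a five-membered ring, a pyrazoline, closed by C8-C9 and N1-C3. It bears no formal charges, and C8, C9 and C3 are drawn as stereocentres, each with its hydrogen and its group.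

Both barriers count from the separated molecules, at B3LYP-D3(BJ)/def2-SVP, with geometries and harmonic frequencies of that level, as ideal gases at 298.15 K and 1 atm each; in this class two molecules meet at the saddle point. Added here are the changes in zero-point energy and thermal enthalpy and the entropy term, which is minus the temperature times the change in entropy. 9.3 kcal/mol in electronic energy, 24.7 kcal/mol in free energy: a correction of +15.4 kcal/mol. The entropy term alone comes to +14.4 kcal/mol: at the saddle point two molecules move as one unit, and free motion has turned into vibration. Four in five of 641 counted reactions of the class show a correction from +13.4 kcal/mol to +15.5 kcal/mol, median +14.4 kcal/mol; here it lies inside that range. A margin of 1.1 kcal/mol around the electronic barrier plus 14.4 kcal/mol took in at least four in five of these reactions: keep it for a further reaction. 9.3 kcal/mol plus 14.4 kcal/mol makes 23.7 kcal/mol; computed: 24.7 kcal/mol; the gap, 1.0 kcal/mol, lies inside the margin.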